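The forecaster's first thought on seeing the structures: this should be a double hydrogen transfer across the nitrogen. Let me set the scene for myself. The reactant is `CC(=O)N(C)C(N)O` and the product is `CC(O)N(C)C(N)=O`. With labels the step reads `C[C:7](=[O:4])[N:10](C)[CH:3](N)[OH:9]>>C[CH:7]([OH:4])[N:10](C)[C:3](N)=[O:9]`. C3 carries H3 and the hydroxyl oxygen O9. O9 carries H9. N10 links C3 to C7. C7 bears the carbonyl oxygen O4.

I read the changes off the drawing. C3-H3 breaks. C7-H3 forms. O9-H9 breaks. O4-H9 forms. C3-O9 rises to a double bond. C7-O4 drops to a single bond. Six of the named atoms make up the ring at the transition state: C3, H3, C7, O4, H9 and O9. N10 stays outside that ring.

Now the forecast, step by step. The forecaster pictured H3 moving as a hydride while it pictured H9 moving as a proton between the two oxygens. It reasoned that the proton would relieve the charge that the hydride should build up. The forecaster thought the geometric demand would be severe. It reasoned that C3 and C7 are separated only by N10, so the angle at N10 would have to pinch. It expected the nitrogen to pyramidalise and the amide conjugation to be lost on the way. The forecaster judged that the amino group on C3 should push H3 out, and it expected a mildly favourable energy balance to ease the barrier somewhat. For the geometry, the forecaster expected H3 to sit roughly midway between its two carbons. It expected the proton to run somewhat ahead of the hydride. The forecaster reasoned that the two ends would differ only slightly in energy, so the transition state should be central.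

I move on. Now the geometry from the calculation. I start with the hydride. The optimised saddle point has C7-H3 measuring 1.41 Å at the transition state, against C7-H3 measuring 1.10 Å at the product end of the path. The blind forecast of 1.35 Å for C7-H3 at the transition state came out 0.06 Å too short, which counts as a hit. On the side that H3 leaves, I find C3-H3 measuring 1.53 Å, starting from C3-H3 measuring 1.11 Å at the reactant end of the path.

Next the proton. The new contact to the acetyl oxygen shows up as O4-H9 measuring 1.64 Å at the transition state. On that distance, the forecast of 1.15 Å for O4-H9 came out 0.49 Å too short. The old hydroxyl bond appears as O9-H9 measuring 1.02 Å, and it began as O9-H9 measuring 0.98 Å at the reactant end of the path.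

Then the height of the saddle point. I need a convention here: barriers are counted from the minimum at the reactant end of the path; unless something else is named they are given in electronic energy, in the gas phase, at B3LYP-D3(BJ)/def2-SVP. The climb comes out as a 58.0 kcal/mol barrier in electronic energy above the minimum at the reactant end of the path at B3LYP-D3(BJ)/def2-SVP in the gas phase. The blind forecast of 38.0 kcal/mol for the barrier in electronic energy above the minimum at the reactant end of the path at B3LYP-D3(BJ)/def2-SVP in the gas phase came out 20.0 kcal/mol too low. The balance between the two ends is a -7.8 kcal/mol reaction energy in electronic energy between the minima at the two ends of the path at B3LYP-D3(BJ)/def2-SVP in the gas phase.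

How far along is each bond at the top? A word on the measures: the bond orders are of Wiberg's kind, in the IAO basis and the charges are IAO charges. For the hydride pair, C3-H3 has covered 61% of the way to its product bond order at the transition state, and C7-H3 has covered 49% of the way to its product bond order. For the proton pair, O9-H9 has covered 11% of the way to its product bond order, and O4-H9 has covered 10% of the way to its product bond order. As to the sequence, along the path C3-H3 changes before O9-H9, and along the path C7-H3 changes before O4-H9. So the forecast that the proton would run somewhat ahead of the hydride does not hold: the hydride leads. The two oxygen-hydrogen bonds go as a pair: along the path O4-H9 and O9-H9 change together. Over the whole set, the four forming and breaking bonds have made 33% of their change in bond order on average at the transition state. That brings me to where the saddle point lies on the path, and the blind forecast that the transition state would be central does not hold: this is an early transition state.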